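`COC(=O)C[C:8]([C-:5](C(F)(F)F)[N+:9](C)=[CH2:7])=[O:3]`

On the left side of this step you find a trifluoromethyl group on the carbanion carbon C5 and a methyl group on the cationic nitrogen N9: `COC(=O)C[C:8]([C-:5](C(F)(F)F)[N+:9](C)=[CH2:7])=[O:3]>>COC(=O)C[C:8]1=[C:5](C(F)(F)F)[N:9](C)[CH2:7][O:3]1`. The step drawn here, read from left to right, is a ring closure of an acyl azomethine ylide to a 4-oxazoline. What is the molecule on the left? It is an open chain, neutral overall, with a negative formal charge on C5 and a positive formal charge on the neighbouring N9. N9 is double-bonded to the methylene carbon C7, the end of the ylide. Beside C5 stands the ketone carbon C8, double-bonded to O3, and a methylene links C8 to a methyl ester group. What is the molecule on the right? It is a neutral five-membered ring with no formal charges. Which bond is new? C7-O3 forms, joining the ketone oxygen to the methylene end, and that one new bond closes the ring. Which bonds are gone? None of the bonded pairs comes apart, and each of the other changes happens between atoms that stay joined. What happens to the charges? The negative charge on C5 and the positive charge on N9 are both gone on the right. Now read the changes between atoms that stay joined. C5-C8 rises to a double bond, N9-C7 drops to a single bond, and C8-O3 drops to a single bond.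

Everything here is at B3LYP-D3(BJ)/def2-SVP in the gas phase, the geometries and harmonic frequencies too; throughout this class one molecule becomes another; for both reaction energies the reactant side's energy is taken off the product side's: a difference between the reactant and the product, each at its lowest located minimum. The electronic reaction energy of this step, -9.7 kcal/mol, becomes -8.4 kcal/mol with zero-point energy: the correction amounts to +1.3 kcal/mol. Zero-point energy is what vibrations hold even at absolute zero, and the correction is its change from the reactant side to the product side; the number of molecules stays the same, so no free motion is traded for vibration: the correction comes from vibrations that have grown stiffer or softer. Taking every class together, over 17,607 computed steps in which one molecule becomes another, none larger than 26 non-hydrogen atoms, the corrections have their median at 0.0 kcal/mol; -0.9 kcal/mol to +1.9 kcal/mol holds four in five; without a class to go by, the rule by the count of molecules gives the estimate: the electronic reaction energy itself, with a margin of 1.9 kcal/mol. Counting this class alone, 55 steps give a median correction of +1.1 kcal/mol, four in five between +0.9 kcal/mol and +1.3 kcal/mol; this step's own correction lies at the upper end of that range. For a further step of the class: add 1.1 kcal/mol to its electronic reaction energy to obtain the one with zero-point energy; margin 0.2 kcal/mol, and at least four in five of the counted corrections lie that near the median; what the margin covers is the correction's spread, not the error of a reaction energy. This step by the count of molecules: -9.7 kcal/mol unchanged, against -8.4 kcal/mol from the calculation, a gap of 1.3 kcal/mol, inside the count's margin of 1.9 kcal/mol. The class's rule yields -9.7 kcal/mol plus 1.1 kcal/mol, that is -8.6 kcal/mol, and leaves 0.2 kcal/mol to the computed -8.4 kcal/mol: inside the class's margin of 0.2 kcal/mol; here the class's rule comes nearer.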